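What sits on the reacting atoms? The reaction as drawn is `[CH:3]#[N+:4][CH2-:8].C/[CH:2]=[CH:6]\C>>C[C@@H:2]1[CH:3]=[N:4][CH2:8][C@@H:6]1C`. Each alkene carbon, C2 and C6, carries one methyl group and one hydrogen, and the two methyl groups stand cis across the double bond. On the other partner C3 bears one hydrogen and C8 bears two, so neither end of that molecule carries a substituent. N4 joins C3 to C8 and has the formal positive charge, while C8 has the formal negative charge. Two bonds form, C3-C2 and C8-C6. The product `C[C@@H]1C=NC[C@@H]1C` has a five-membered ring with a carbon-nitrogen double bond in it.

The step drawn here, read from left to right, is a 1,3-dipolar cycloaddition of a nitrile ylide to an alkene.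

How high should the climb be? The forecaster reasoned that this dipole was highly reactive and had a small gap between its frontier orbitals. It reasoned that the two methyl groups would add somewhat to the barrier. The forecaster expected the bending of the linear dipole to be the main cost. How much energy should the step release? The forecaster expected a large release because two carbon-carbon single bonds would replace two pi bonds and a charge-separated dipole would become a neutral imine.

Before any figure can be trusted, what exactly is being counted? Unless something else is named, an energy here is an electronic energy at ωB97M-V/def2-TZVP on geometries from B3LYP-D3(BJ)/def2-SVP in the gas phase and a barrier is counted from the separated molecules. On that footing the calculation finds a 10.2 kcal/mol barrier above the separated molecules, in electronic energy at ωB97M-V/def2-TZVP//B3LYP-D3(BJ)/def2-SVP in the gas phase. The blind forecast of 8.0 kcal/mol for the barrier in electronic energy above the separated molecules at ωB97M-V/def2-TZVP//B3LYP-D3(BJ)/def2-SVP in the gas phase was 2.2 kcal/mol too low.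

Is a bare electronic energy all that has to be known? Adding the vibrational ground state, the count comes to an 11.7 kcal/mol barrier above the separated molecules, in electronic energy with zero-point energy at ωB97M-V/def2-TZVP//B3LYP-D3(BJ)/def2-SVP in the gas phase. The next entry is a 10.9 kcal/mol barrier above the separated molecules, in enthalpy at ωB97M-V/def2-TZVP//B3LYP-D3(BJ)/def2-SVP in the gas phase. Free energy is the next question, and the calculation answers with a 23.1 kcal/mol barrier above the separated molecules, in free energy (harmonic, 1 atm) at ωB97M-V/def2-TZVP//B3LYP-D3(BJ)/def2-SVP in the gas phase. How much hangs on the soft vibrations? The answer stands at a 23.2 kcal/mol barrier above the separated molecules, in free energy (low modes after Grimme, 1 atm) at ωB97M-V/def2-TZVP//B3LYP-D3(BJ)/def2-SVP in the gas phase.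

One choice remains open here, the reference concentration. The standard state says at which concentration of each species a free energy is counted, and for dissolved molecules that reference is a fixed molar concentration. On that reference the calculation arrives at a 21.2 kcal/mol barrier above the separated molecules, in free energy (harmonic, 1 M) at ωB97M-V/def2-TZVP//B3LYP-D3(BJ)/def2-SVP in the gas phase. The soft vibrations then bring a 21.3 kcal/mol barrier above the separated molecules, in free energy (low modes after Grimme, 1 M) at ωB97M-V/def2-TZVP//B3LYP-D3(BJ)/def2-SVP in the gas phase.

Are separated molecules the right place to start counting? The two partners also form a complex, a minimum at the reactant end of the path. From there the calculation counts a 13.6 kcal/mol barrier above the complex of the two partners, in electronic energy at ωB97M-V/def2-TZVP//B3LYP-D3(BJ)/def2-SVP in the gas phase. The same saddle point also stands at a 17.8 kcal/mol barrier above the complex of the two partners, in free energy (harmonic, 1 M) at ωB97M-V/def2-TZVP//B3LYP-D3(BJ)/def2-SVP in the gas phase.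

Where does the step lead? The path ends with a reaction energy that comes to -71.6 kcal/mol between the minima at the two ends of the path, in electronic energy at ωB97M-V/def2-TZVP//B3LYP-D3(BJ)/def2-SVP in the gas phase. The path also has a reaction energy that comes to -64.4 kcal/mol between the minima at the two ends of the path, in electronic energy at B3LYP-D3(BJ)/def2-SVP in the gas phase. The two sides show a reaction energy that comes to -75.1 kcal/mol between the separate, relaxed molecules of the two sides, in electronic energy at ωB97M-V/def2-TZVP//B3LYP-D3(BJ)/def2-SVP in the gas phase. On the reaction energy, the blind forecast of -56.0 kcal/mol for the reaction energy in electronic energy between the separate, relaxed molecules of the two sides at ωB97M-V/def2-TZVP//B3LYP-D3(BJ)/def2-SVP in the gas phase was 19.1 kcal/mol too high.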